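I start where the forecaster started, with the drawn structures alone. The reactant is `[H]/N=C(/C=O)CC(=O)N=C`, an open chain. The product is `[H]/N=C1\C=C([O-])[N+](=C)[C@H]1O`, a ring of five atoms with a formal plus on nitrogen and a formal minus on oxygen. With labels the step reads `[H]/N=C(/[CH:4]=[O:7])[CH2:9][C:2](=O)[N:3]=C>>[H]/N=C1/[C@H:4]([OH:7])[N+:3](=C)[C:2]([O-])=[CH:9]1`.

I commit to the bookkeeping. C4-N3 forms and closes the ring. O7-H9 forms. C9-H9 breaks. One hydrogen leaves the methylene carbon and ends on the aldehyde oxygen.

Now the forecaster's line of thought. The forecaster pictured two coupled events, an attack of the nitrogen on the aldehyde carbon and a hydrogen shift from carbon to oxygen. It reasoned that the hydrogen shift would be the costly part, since the bond from carbon to hydrogen should be strong and the bridge would have to bend. The attack alone was expected to cost less. The forecaster thought that the gas phase would offer nothing to steady the separating charges. From all this it expected a high barrier.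

On geometry the forecaster argued that the oxygen should take up the hydrogen only once negative charge had gathered on it. It concluded that the ring closure would therefore have to be partly made at the saddle point. The hydrogen was expected to sit roughly midway between its two partners. With both changes under way but incomplete, the forecaster judged that the transition state would be central.

That is the forecast. I go on to the calculation, geometry ahead of energy.

What does the saddle point look like? The reacting atoms form a ring of six atoms there. I take the ring-closing bond as my opening question. The optimised structure has C4-N3 at 2.27 Å at the transition state. For scale, the path finishes with C4-N3 at 1.47 Å at the product end of the path. On this distance, the blind forecast of 1.95 Å for C4-N3 at the transition state came out 0.32 Å too short.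

Next the hydrogen. I look at its new partner. The saddle point shows O7-H9 at 1.17 Å, beside C9-H9 at 1.61 Å. The hydrogen was forecast to sit roughly midway, but it lies nearer the oxygen. The forecast of 1.30 Å for O7-H9 came out 0.13 Å too long, which counts as a hit.

I want to know what actually moves at the top. The structure carries a single imaginary frequency of 1177i cm-1. Within that mode, C9-H9 makes up 57% of the stretching of the three forming and breaking bonds in the imaginary mode, and O7-H9 makes up 43% of the stretching of the three forming and breaking bonds in the imaginary mode. For the ring closure, C4-N3 makes up 0% of the stretching of the three forming and breaking bonds in the imaginary mode.

Distances are one measure. Bond orders are another, and I need a convention for them: the bond orders are of Wiberg's kind, in the IAO basis and the charges are IAO charges, at B3LYP-D3(BJ)/def2-SVP. I go bond by bond. For the breaking bond, C9-H9 has made 67% of its change in bond order at the transition state. For the hydrogen's new bond, O7-H9 has made 64% of its change in bond order. For the ring closure, C4-N3 has made 25% of its change in bond order. The sequence along the path is settled too: along the path C9-H9 and O7-H9 change together, and along the path O7-H9 changes before C4-N3. The path has a single stage.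

Where does that place the saddle point between the two ends? On average the three forming and breaking bonds stand at 52% of their change in bond order at the transition state. As to its position, the blind forecast that the transition state would be central holds: the transition state is central.

Only the energy is left. I fix the convention once: barriers are counted from the minimum at the reactant end of the path; unless something else is named they are given in electronic energy, in the gas phase, at ωB97M-V/def2-TZVP//B3LYP-D3(BJ)/def2-SVP. The two ends of the path are separated by a reaction energy in electronic energy between the minima at the two ends of the path at ωB97M-V/def2-TZVP//B3LYP-D3(BJ)/def2-SVP in the gas phase that comes to 0.6 kcal/mol. Then the climb itself. The calculation finds a barrier in electronic energy above the minimum at the reactant end of the path at ωB97M-V/def2-TZVP//B3LYP-D3(BJ)/def2-SVP in the gas phase that comes to 45.3 kcal/mol. Against that height, the blind forecast of 38.0 kcal/mol for the barrier in electronic energy above the minimum at the reactant end of the path at ωB97M-V/def2-TZVP//B3LYP-D3(BJ)/def2-SVP in the gas phase came out 7.3 kcal/mol too low.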